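`CC[C:4]1=[CH:8][C@H:6]([B:5](C)C)[CH:9]=[CH:7]1`

The dimethylboryl group sits on C6, a carbon that also carries one hydrogen and is the only saturated carbon of the five-membered ring. The ring neighbours of C6 are C8 and C9. C8 is double-bonded to C4, which bears the ethyl group, and C9 is double-bonded to C7, which closes the ring to C4. C4 is bonded to neither C6 nor C9.

What does the step do to these atoms? The reaction as drawn is `CC[C:4]1=[CH:8][C@H:6]([B:5](C)C)[CH:9]=[CH:7]1>>CC[C:4]1=[CH:7][C@@H:9]([B:5](C)C)[CH:6]=[CH:8]1`. As drawn, from left to right, this step is a [1,5]-sigmatropic shift of a boryl group around a cyclopentadiene ring. The two sides of this step are mirror images of one molecule, which a drawing without stereo marks does not show: the step is degenerate. B5-C9 forms and B5-C6 breaks. C6-C8 and C7-C4 rise to double bonds, and C9-C7 and C4-C8 drop to single bonds.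

What should one expect from the structures alone? The forecaster pictured a bridged arrangement with the boron between C6 and C9. It reasoned that the empty boron orbital should take up electron density from the diene and ease the shift. The forecaster reasoned that the boron-bearing carbon would lie one ring carbon away from the ethyl-bearing carbon on both sides. The forecaster concluded that the two sides should be mirror-image twins with identical electronic energies.

How high is the saddle point? Unless something else is named, an energy here is an electronic energy at ωB97M-V/def2-TZVP on geometries from B3LYP-D3(BJ)/def2-SVP in the gas phase, and a barrier is counted from the reactant at its lowest located minimum. For the shift itself the calculation finds a barrier of 5.1 kcal/mol in electronic energy above the reactant at its lowest located minimum at ωB97M-V/def2-TZVP//B3LYP-D3(BJ)/def2-SVP in the gas phase. For the height of the saddle point, the blind forecast of 13.0 kcal/mol for the barrier in electronic energy above the reactant at its lowest located minimum at ωB97M-V/def2-TZVP//B3LYP-D3(BJ)/def2-SVP in the gas phase came out 7.9 kcal/mol too high.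

What happens to this number when the kind of energy changes? The first correction brings a barrier of 4.8 kcal/mol in electronic energy with zero-point energy above the reactant at its lowest located minimum at ωB97M-V/def2-TZVP//B3LYP-D3(BJ)/def2-SVP in the gas phase. Next comes a barrier of 4.4 kcal/mol in enthalpy above the reactant at its lowest located minimum at ωB97M-V/def2-TZVP//B3LYP-D3(BJ)/def2-SVP in the gas phase. The thermal terms then give a barrier of 4.1 kcal/mol in free energy (harmonic, 1 atm) above the reactant at its lowest located minimum at ωB97M-V/def2-TZVP//B3LYP-D3(BJ)/def2-SVP in the gas phase. Changing the standard state brings a barrier of 4.1 kcal/mol in free energy (harmonic, 1 M) above the reactant at its lowest located minimum at ωB97M-V/def2-TZVP//B3LYP-D3(BJ)/def2-SVP in the gas phase.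

Grimme's treatment of low modes gives each vibration an entropy between that of a harmonic oscillator and that of a free rotor, closer to the rotor the softer the vibration, while zero-point energy and enthalpy stay harmonic. Treated this way, the climb comes to a barrier of 4.7 kcal/mol in free energy (low modes after Grimme, 1 atm) above the reactant at its lowest located minimum at ωB97M-V/def2-TZVP//B3LYP-D3(BJ)/def2-SVP in the gas phase. The other standard state brings a barrier of 4.7 kcal/mol in free energy (low modes after Grimme, 1 M) above the reactant at its lowest located minimum at ωB97M-V/def2-TZVP//B3LYP-D3(BJ)/def2-SVP in the gas phase.

What do other levels give on the same structures? On the geometries optimised at B3LYP-D3(BJ)/def2-SVP, the saddle point's and those of the minima on both sides, the barrier in electronic energy above the reactant at its lowest located minimum in the gas phase comes to 5.3 kcal/mol at B3LYP-D3(BJ)/def2-SVP, 2.7 kcal/mol at PBE0-D3(BJ)/def2-SVP, 5.8 kcal/mol at ωB97X-D/6-311+G(d,p), 5.6 kcal/mol at ωB97X-D/def2-TZVP and 5.1 kcal/mol at ωB97M-V/def2-TZVP. Taken one at a time, in electronic energy in the gas phase, the change from B3LYP-D3(BJ)/def2-SVP to PBE0-D3(BJ)/def2-SVP//B3LYP-D3(BJ)/def2-SVP lowers the barrier, counted from the reactant at its lowest located minimum, by 2.6 kcal/mol. Next, in electronic energy in the gas phase, the change from B3LYP-D3(BJ)/def2-SVP to ωB97X-D/6-311+G(d,p)//B3LYP-D3(BJ)/def2-SVP moves the barrier, counted from the reactant at its lowest located minimum, by 0.5 kcal/mol, which counts as about the same. Then, in electronic energy in the gas phase, the change from B3LYP-D3(BJ)/def2-SVP to ωB97X-D/def2-TZVP//B3LYP-D3(BJ)/def2-SVP moves the barrier, counted from the reactant at its lowest located minimum, by 0.3 kcal/mol, which counts as about the same.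

And a solvent? Going from the gas phase to a conductor-like polarizable continuum model of acetonitrile at B3LYP-D3(BJ)/def2-SVP, in electronic energy, moves the barrier, counted from the reactant at its lowest located minimum, by 0.0 kcal/mol, which counts as about the same. Likewise in form, going from the gas phase to the SMD (solvation model based on density) continuum model of acetonitrile at B3LYP-D3(BJ)/def2-SVP, in electronic energy, moves the barrier, counted from the reactant at its lowest located minimum, by 0.1 kcal/mol, which counts as about the same. For the second solvent, going from the gas phase to a conductor-like polarizable continuum model of toluene at B3LYP-D3(BJ)/def2-SVP, in electronic energy, moves the barrier, counted from the reactant at its lowest located minimum, by 0.0 kcal/mol, which counts as about the same. Then, going from the gas phase to the SMD (solvation model based on density) continuum model of toluene at B3LYP-D3(BJ)/def2-SVP, in electronic energy, moves the barrier, counted from the reactant at its lowest located minimum, by 0.0 kcal/mol, which counts as about the same.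

Where does the step lead? The path closes with a reaction energy of 0.0 kcal/mol in electronic energy between the minima at the two ends of the path at ωB97M-V/def2-TZVP//B3LYP-D3(BJ)/def2-SVP in the gas phase. The calculation also has a reaction energy of 0.0 kcal/mol in electronic energy between the minima at the two ends of the path at B3LYP-D3(BJ)/def2-SVP in the gas phase. The two sides show a reaction energy of 0.0 kcal/mol in electronic energy between the separate, relaxed molecules of the two sides at ωB97M-V/def2-TZVP//B3LYP-D3(BJ)/def2-SVP in the gas phase. The blind forecast of 0.0 kcal/mol for the reaction energy in electronic energy between the separate, relaxed molecules of the two sides at ωB97M-V/def2-TZVP//B3LYP-D3(BJ)/def2-SVP in the gas phase came out exactly right, which counts as a hit.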